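Start with what sits around the reacting atoms in `Clc1ccc([C:9]#[N+:2][S-:7])cc1.COC[C:5]#[CH:8]>>COC[c:5]1[c:9](-c2ccc(Cl)cc2)[n:2][s:7][cH:8]1`. C9 carries the chlorophenyl ring and is bonded to N2, and N2 is bonded to S7 at the end of the chain. N2 bears a formal plus charge and S7 a formal minus charge. In the other partner, C5 carries the methoxymethyl group, C8 carries a hydrogen, and a triple bond joins the two. Which bonds must form? C9-C5 forms and S7-C8 forms. The drawn product has a five-membered ring.

As drawn, from left to right, this step is a 1,3-dipolar cycloaddition of a nitrile sulfide to an alkyne.

What should the climb cost? The forecaster reasoned that this dipole was fragile and readily bent, with a weak sulfur-nitrogen pi bond. The forecaster judged the frontier orbitals of dipole and alkyne to be close in energy. It expected a small cost from placing the aryl-bearing C9 on the substituted C5. The chlorophenyl group should help the alkyne end approach C9 and partly offset that cost. And the overall energy? Two pi bonds would be traded for two sigma bonds, and the product would be an aromatic ring, so the forecaster expected a strongly negative reaction energy.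

Now to the calculation. The level is ωB97M-V/def2-TZVP//B3LYP-D3(BJ)/def2-SVP in the gas phase and the energies are given in electronic energy, unless something else is named; a barrier is counted from the separated molecules. The saddle point of this step has a 10.4 kcal/mol barrier in electronic energy above the separated molecules at ωB97M-V/def2-TZVP//B3LYP-D3(BJ)/def2-SVP in the gas phase. For the height of the climb, the blind forecast of 10.0 kcal/mol for the barrier in electronic energy above the separated molecules at ωB97M-V/def2-TZVP//B3LYP-D3(BJ)/def2-SVP in the gas phase lies 0.4 kcal/mol under the calculated value and counts as a hit.

Where else can you start? You can start at the minimum at the reactant end of the path, where the two partners sit in a complex. The same saddle point then has an 18.2 kcal/mol barrier in electronic energy above the complex of the two partners at ωB97M-V/def2-TZVP//B3LYP-D3(BJ)/def2-SVP in the gas phase. How far apart do the two zeros lie on the level of the geometries themselves? Counted from the complex of the two partners the barrier in electronic energy at B3LYP-D3(BJ)/def2-SVP in the gas phase is 9.7 kcal/mol higher than counted from the separated molecules. One caution: in a basis of this size each partner borrows the other's basis functions once the two are close, which lowers the complex and the transition state by a few kcal/mol against the separated molecules (basis-set superposition).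

What happens if you keep the geometries and change the method? On the geometries optimised at B3LYP-D3(BJ)/def2-SVP, the saddle point's and those of the minima on both sides, the barrier in electronic energy above the separated molecules in the gas phase comes to 6.5 kcal/mol at B3LYP-D3(BJ)/def2-SVP, 6.7 kcal/mol at B3LYP-D3(BJ)/6-31G(d), 6.0 kcal/mol at PBE0-D3(BJ)/def2-SVP and 10.4 kcal/mol at ωB97M-V/def2-TZVP. Set against B3LYP-D3(BJ)/def2-SVP, B3LYP-D3(BJ)/6-31G(d)//B3LYP-D3(BJ)/def2-SVP moves the barrier, counted from the separated molecules, by 0.2 kcal/mol, which counts as about the same, both in electronic energy in the gas phase. Likewise, set against B3LYP-D3(BJ)/def2-SVP, PBE0-D3(BJ)/def2-SVP//B3LYP-D3(BJ)/def2-SVP moves the barrier, counted from the separated molecules, by 0.4 kcal/mol, which counts as about the same, both in electronic energy in the gas phase.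

Where does the step lead? The step has a reaction energy in electronic energy between the separate, relaxed molecules of the two sides at ωB97M-V/def2-TZVP//B3LYP-D3(BJ)/def2-SVP in the gas phase that comes to -88.3 kcal/mol. The blind forecast of -72.0 kcal/mol for the reaction energy in electronic energy between the separate, relaxed molecules of the two sides at ωB97M-V/def2-TZVP//B3LYP-D3(BJ)/def2-SVP in the gas phase lies 16.3 kcal/mol over the calculated value. The path has a reaction energy in electronic energy between the minima at the two ends of the path at ωB97M-V/def2-TZVP//B3LYP-D3(BJ)/def2-SVP in the gas phase that comes to -78.6 kcal/mol. It also has a reaction energy in electronic energy between the minima at the two ends of the path at B3LYP-D3(BJ)/def2-SVP in the gas phase that comes to -70.5 kcal/mol.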